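The case is this acid: `O=C(O)c1ccc(N2CCC3(C=[C:8]([c:7]4c(C5CC5)o[n:3][c:6]4-[c:2]4[c:5]([Cl:10])ccc[c:9]4[Cl:1])[CH2:4]3)CC2)cn1`. From the carboxylic acid the drawing runs through a pyridine ring to a piperidine, whose spiro carbon is shared with a cyclobutene. The alkene carbon C8 of that cyclobutene bonds to C7 of an isoxazole, which also bears a cyclopropyl group, and the neighbouring isoxazole carbon C6 bonds to C2 of a dichlorophenyl ring. C6-C2 is the moving part. The motion is a rotation around the bond between two aromatic rings, through the plane. Next to the axis, C9 bears a chlorine, C5 bears a chlorine, C7 bears an alkene or imine carbon and N3 is bare. Behind the structures and energies stands a neural network potential, OrbMol v2.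

The forecaster saw chlorine on both sides of the bond, facing N3 and the fully substituted C7, and called the arrangement a triple-ortho biaryl. At the start, the reasoning ran, conjugation between the rings was too weak to pay for flattening, and the rings had to stand almost perpendicular, leaning a little off that because the sides of the isoxazole were unequal. In the flat form C8 was taken as the real obstacle to the chlorine on C5, while the chlorine on C9 met the lone pair of N3 in a contact of lesser size but repulsive charge. The forecaster counted on relief from the splayed outer bonds of the isoxazole, from the alkenyl group turning its thin face to the chlorine, and from bending at the central bond and ring angles. Those relaxations held the barrier below that of comparable biphenyls, the forecaster judged, though chlorine against the substituent still cost a lot.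

The calculation begins with the geometry. The angle between the two ring planes is about 90° in the first minimum, 3° at the transition state and about 85° in the second minimum. The guess of 80° for the twist at the start was about 10° too narrow. Going through the plane brings C7 past C5 and N3 past C9. Where C7 passes C5, the nearest approach is H4···Cl10 at 2.80 Å, and where N3 passes C9, N3···Cl1 closes to 2.72 Å at the saddle point. The torsion C7-C6-C2-C9 is -177° at the saddle point, and C6-C2 runs from 1.48 Å through 1.51 Å at the saddle to 1.48 Å. In the first minimum the angle C6-C2-C5 is 121°, at the saddle point 124°, in the second minimum 121°. A turn about C8-C7 comes with the motion. The energies complete the account. Barriers count from the starting form, in gas-phase electronic energy. The path crosses a saddle point 21.8 kcal/mol above the start. The path started from a single starting conformer. For the barrier the forecast stood at 18.0 kcal/mol, 3.8 kcal/mol too low. The potential approximates ωB97M-V/def2-TZVPD. The end lies at 0.0 kcal/mol against the start, which counts as level. One ring is symmetric about the axis in the drawing, so a turn in the opposite sense brings equivalent atoms together; it was not computed.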